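`O=[C:4]=[CH:6]F.CC(C)(C)[CH:2]=[O:1]>>CC(C)(C)[C@H:2]1[C@H:6](F)[C:4](=O)[O:1]1`

`C[CH:6]=[C:4]=O.CC(C)(C)[CH:2]=[O:1]>>CC(C)(C)[C@@H:2]1[C@@H:6](C)[C:4](=O)[O:1]1`

The pair shown is made of two reactions of a single class: from left to right as drawn, a [2+2] cycloaddition of a ketene with a carbonyl compound to a beta-lactone each time.

Same in both reactions: one partner on the left, an aldehyde whose carbonyl carbon C2 carries a tert-butyl group and is double-bonded to O1. The other molecule on the left is a ketene each time, with C4 as its central carbon and C6 as the carbon double-bonded to it. The bond changes are also shared, so I note them once for the fluoro member and the methyl member. On the right stands a single molecule with a four-membered ring of C2, C6, C4 and O1. The right-hand side has two bonds that the left-hand side lacks: C6-C2 and C4-O1. No bond is gone outright. C6-C4 drops to a single bond, and C2-O1 drops to a single bond. The one group that changes sits on C6: a fluorine in the fluoro member, a methyl group in the methyl member. On the left, that group is on the end carbon of the ketene. On the right, it is on the ring carbon between C2 and C4. On both sides it stands directly on an atom whose bonds change.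

For both members the reaction energy is taken between the separate, relaxed molecules of the two sides, right-hand side less left-hand side; what is compared throughout is the electronic reaction energy at B3LYP-D3(BJ)/def2-SVP; the same structures, those optimised in the gas phase, are used in both media; lower means more negative or less positive, and a lower member is named only where the two differ by more than 1.0 kcal/mol.

Taken in the gas phase, the reaction energy is -44.2 kcal/mol in the fluoro member's case and -33.9 kcal/mol in the methyl member's; the difference comes to 10.3 kcal/mol, and the lower value belongs to the fluoro member.

The reaction energies in a conductor-like polarizable continuum model of toluene are -44.3 kcal/mol (the fluoro member) and -34.2 kcal/mol (the methyl member): a difference of 10.1 kcal/mol, and the fluoro member lies lower.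

Subtracting the fluoro member's reaction energy from the methyl member's gives the energy of a formal exchange: the methyl member's reaction forwards, the fluoro member's backwards.

Between the gas phase and the conductor-like model of toluene the shifts in reaction energy are -0.1 kcal/mol for the fluoro member, -0.3 kcal/mol for the methyl member; with its sign, the difference is +10.3 kcal/mol before and +10.1 kcal/mol after the change, 0.2 kcal/mol apart.

From 357 reactions of this class 461 pairs were formed and counted: the median sizes are 0.2 kcal/mol for the shift of a reaction energy and 0.2 kcal/mol for the change of a difference; in eight pairs out of ten the change stays at 0.4 kcal/mol or less; a lower member is named in the gas phase in 393 pairs; in the conductor-like model of toluene that member stays lower in 387, gives way in none, and the call is too close in 6; this pair is part of that count.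

If the pair is a new one of this class, the difference in the conductor-like model of toluene can be put equal to the one in the gas phase, a rule that is off by 0.4 kcal/mol or less eight times out of ten; the ranking is kept in 387 of 393 ranked pairs; single reaction energies are shifted no more than differences in this class: 0.2 kcal/mol against 0.2 kcal/mol in the median; whether the continuum model is right in itself, these counts do not say.

This pair's own difference changes by 0.2 kcal/mol between the two settings, within the rule's 0.4 kcal/mol; and the fluoro member keeps the lower reaction energy from the gas phase to the conductor-like model of toluene.

How often such an estimate holds was counted on some computed cases of the class; for further cases it may hold less often.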